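On the left of `C[C@H:7]([CH3:3])[N+:2](C)(C)[O-:5]>>C[CH:7]=[CH2:3].C[N:2](C)[OH:5]`, the nitrogen N2 bears two methyl groups, the oxygen O5 and the carbon C7; C7 in turn bears one hydrogen, a further methyl group and C3, a methyl carbon that holds H3. As drawn, from left to right, this step is a Cope elimination. The reactant `C[CH:7]([CH3:3])[N+:2](C)(C)[O-:5]` is the amine oxide of isopropyldimethylamine, a neutral molecule drawn with a formal plus charge on N2 and a formal minus charge on O5. Two molecules stand on the right: propene, `[CH2:3]=[CH:7]C`, and dimethylhydroxylamine, `C[N:2](C)[OH:5]`. H3 passes from C3 to O5: the H3-O5 bond forms and the H3-C3 bond breaks. The C7-N2 bond breaks as well, and C3-C7 rises to a double bond. C3 becomes the methylene end of propene. On the product side, N2 and O5 carry no formal charge. Reaction energies are differences between the separate, relaxed molecules of the two sides; all energies are electronic energies in the gas phase; the two levels differ in how the energy is computed, not in the structures: the geometries are those of B3LYP-D3(BJ)/def2-SVP. At B3LYP/def2-SVP this step's reaction energy is -0.5 kcal/mol; at B3LYP-D3(BJ)/def2-SVP it is 6.8 kcal/mol, a shift of +7.3 kcal/mol; so the reaction energy changes sign with the level. In this class, with 61 steps counted, the median shift is +8.2 kcal/mol and eight of ten fall between +6.5 kcal/mol and +10.3 kcal/mol; this step is not among those counted; it lies inside that span. For a further step of this class, the estimate of the reaction energy at B3LYP-D3(BJ)/def2-SVP is the value at B3LYP/def2-SVP plus 8.2 kcal/mol, allowing 2.1 kcal/mol, that span's farthest reach from its median; that margin is on the change of level alone. Applied to this step, the rule turns -0.5 kcal/mol into 7.7 kcal/mol (plus 8.2 kcal/mol); the value computed at B3LYP-D3(BJ)/def2-SVP is 6.8 kcal/mol, a gap of 0.9 kcal/mol, inside the margin.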